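`c1ccc([C:2](c2ccccn2)=[CH:1][CH2:7][N:9]=[N+:8]=[N-:3])nc1`

Bonds to make and break: N3-C2 forms and N9-C7 breaks, as drawn in `c1ccc([C:2](c2ccccn2)=[CH:1][CH2:7][N:9]=[N+:8]=[N-:3])nc1>>c1ccc([C:2](c2ccccn2)([N:3]=[N+:8]=[N-:9])[CH:1]=[CH2:7])nc1`. As drawn, from left to right, this step is a [3,3]-sigmatropic shift of an allylic azide (Winstein rearrangement).

Left-hand molecule first. It has a carbon chain C7, C1, C2, with the double bond between C1 and C2. C7 is a methylene carbon and carries the azide through N9. The azide reads N9, N8, N3, with two drawn double bonds; N8 carries the formal plus charge and N3, the free end, carries the formal minus charge. C1 has one hydrogen. C2 has none: its two remaining partners are pyridine rings, each attached through the ring carbon next to the ring nitrogen. Read along the drawing, the reacting atoms make one unbroken chain, C2, C1, C7, N9, N8, N3, and its two ends are the atoms of the new bond.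

Right-hand molecule: an isomer of the left-hand one, neutral like it. C2 now has four partners: N3, C1 and the two ring carbons. The azide hangs from C2 through N3 and reads N3, N8, N9. N8 still carries the formal plus charge, while N9 is now the free end and carries the formal minus charge. C7-C1 rises to a double bond and C1-C2 drops to a single bond. C7 is now the methylene end of a vinyl group, and C1 links that end to C2.

Each reaction energy is taken between the reactant and the product, each at its lowest located minimum; only the level of the energy changes: the geometries are those of B3LYP-D3(BJ)/def2-SVP; electronic energies in the gas phase are used throughout. The reaction energy of this step is 4.4 kcal/mol at M06-2X/def2-TZVP, 3.0 kcal/mol at ωB97M-V/def2-TZVP; the shift is -1.4 kcal/mol. For this class (108 counted steps), the shift has a median of -0.7 kcal/mol, eight of ten from -1.0 kcal/mol to -0.1 kcal/mol; this step, one of those counted, lies under that span. On a further step of the class, its reaction energy at M06-2X/def2-TZVP less 0.7 kcal/mol stands for the one at ωB97M-V/def2-TZVP, usually to within 0.6 kcal/mol, that span's farthest reach from its median; the margin tells how well the one level can stand in for the other in this class, not how accurate either is. Worked on this step, 4.4 kcal/mol less 0.7 kcal/mol makes 3.7 kcal/mol, where ωB97M-V/def2-TZVP gives 3.0 kcal/mol, 0.7 kcal/mol away, outside the margin.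

How often such an estimate holds was counted on some computed cases of the class; for further cases it may hold less often.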